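`O=C(CN(CCC1CCCC1)C(=O)N1CCC[C@H:1]1[C:7]([NH:3][c:5]1nccn[cH:4]1)=[O:6])NO`

From the hydroxamic acid at one end of this drawing, a methylene group leads to a tertiary nitrogen that carries a chain ending in a cyclopentane ring and a urea carbonyl. That carbonyl joins the nitrogen of a pyrrolidine ring, whose ring carbon C1 bears the amide carbonyl carbon C7, with O6 on it. C7 is bonded to N3, which holds H3 and the pyrazine carbon C5, and C4 is the ring neighbour of C5. The moving part is C7-N3. What happens here is a rotation around the carbon-nitrogen bond in an N-aryl amide. At the start C5 stands on the side of O6, and at the end H3 does. The coordinates and energies were computed with the neural network potential OrbMol v2.

The forecaster read the start as the usual secondary amide arrangement, with the pyrazine able to lie in the amide plane, the hydrogen on C4 making a weak contact to O6, and H3 reaching the urea carbonyl in a compact hydrogen-bonded turn. The end form, in the forecaster's view, gave up that hydrogen bond, pushed the pyrazine toward the crowded alpha carbon C1 and the urea, and brought a ring nitrogen lone pair closer to polar neighbours. The forecaster therefore judged the end clearly uphill, by more than simple anilides are, while allowing some compensation from new contacts of the flexible tail. At the saddle point the forecaster took the amide resonance as broken and reasoned that the freed nitrogen lone pair would spread into the electron-poor pyrazine, holding the barrier under that of an aliphatic amide. The loss of the hydrogen bond on the way up was counted as an added cost. For the bond itself, the forecaster pictured a stretch almost to a single bond, held slightly short by the carbonyl carbon and by nitrogen planarity.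

Gas-phase electronic energy is meant, measured from the starting form. The forward path takes a climb of 8.3 kcal/mol to the saddle point. One initial conformer underlies the barrier. The guess of 17.0 kcal/mol for the barrier ended up 8.7 kcal/mol too high. The second minimum sits 2.7 kcal/mol below the first. The guess for end minus start, 5.0 kcal/mol, lay 7.7 kcal/mol too high. The same saddle point presents a barrier of 11.0 kcal/mol for the way back. Just one of the two paths over the top was calculated.

C7-N3 is 1.38 Å at the start, 1.45 Å in the transition state and 1.38 Å at the end. For the axis at the transition state the forecast came to 1.43 Å, 0.02 Å too short. The potential stands in for ωB97M-V/def2-TZVPD. At the start C7-O6 is 1.21 Å, at the transition state 1.20 Å, at the end 1.21 Å, and at the start C7-C1 is 1.53 Å, at the transition state 1.52 Å, at the end 1.53 Å. At the saddle point the torsion O6-C7-N3-H3 comes to 68°; it is about 150° at the start and about 10° at the end. At the transition state the torsion angle O6-C7-N3-C5 comes to -70°; it is about 5° at the start and about -175° at the end. At the saddle point both groups on N3 lean toward O6, one on each face of the carbonyl plane. At the transition state the angle sum at N3 comes to about 345°; it is 352° at the start and 360° at the end. N3-C5 turns as well on the way: at the start the tilt about N3-C5, counted from flat, is about 55°, at the saddle point about 25°, at the end about 25°.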